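Which bonds have to be made and which broken, between which labelled atoms, in `CC[N+:2](=[CH2:7])[O-:9].C/[CH:8]=[N:4]/C>>CC[N:2]1[CH2:7][N:4](C)[C@@H:8](C)[O:9]1`?

The step drawn here, read from left to right, is a 1,3-dipolar cycloaddition of a nitrone to an imine.

Two bonds form, C7-N4 and O9-C8. No atom is cut loose from its neighbour: C7-N2 drops to a single bond, and N4-C8 drops to a single bond.

What are the two molecules on the left? The nitrone is `[CH2:7]=[N+:2]([O-:9])CC`: C7 is a methylene end, double-bonded to N2, which carries an ethyl group, a formal positive charge and O9 with a formal negative charge. The imine is `C/[CH:8]=[N:4]/C`: C8 bears a methyl group and a hydrogen, N4 bears a methyl group, and these two methyl groups stand trans across the double bond as drawn.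

What stands on the right? One molecule, `CC[N:2]1[CH2:7][N:4](C)[C@@H:8](C)[O:9]1`, a saturated five-membered ring of N2, C7, N4, C8 and O9, with both formal charges gone. C8 is a stereocentre as drawn.

The geometries come from B3LYP-D3(BJ)/def2-SVP and stay the same at both levels; reaction energies are differences between the separate, relaxed molecules of the two sides; electronic energies in the gas phase are used throughout.

This step's reaction energy reads -16.2 kcal/mol at B3LYP/def2-SVP and -22.8 kcal/mol at B3LYP-D3(BJ)/def2-SVP, a shift of -6.6 kcal/mol.

Within the class, over 73 counted steps, the shift has its median at -7.5 kcal/mol; -8.5 kcal/mol to -6.2 kcal/mol holds eight of ten; among those counted, this step lies inside that span.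

For a further step of this class, the estimate of the reaction energy at B3LYP-D3(BJ)/def2-SVP is the value at B3LYP/def2-SVP less 7.5 kcal/mol; 1.3 kcal/mol is the margin, that span's farthest reach from its median; the margin tells how well the one level can stand in for the other in this class, not how accurate either is.

Applied to this step, the rule turns -16.2 kcal/mol into -23.7 kcal/mol (less 7.5 kcal/mol); the calculation at B3LYP-D3(BJ)/def2-SVP has -22.8 kcal/mol; the two values lie 0.9 kcal/mol apart, inside the margin.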